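Which bonds have to be made and broken in `O=[N+]([O-])c1ccc([C:5](=[O:2])[N-:6][N+:1]#[C:8]c2ccccc2)cc1>>O=[N+]([O-])c1ccc(-[c:5]2[o:2][c:8](-c3ccccc3)[n:1][n:6]2)cc1`? C8-O2 forms, and it is the one new bond in the drawing; no bond is drawn as breaking. C5-O2 drops to a single bond, and N6-C5 rises to a double bond. C8-N1 is drawn triple on the left and stands in the ring on the right. The left side has formal charges on N6 and N1, and the right side has none there. A five-membered ring now joins the phenyl group on C8 and the nitrophenyl group on C5.

As drawn, from left to right, this step is a ring closure of an N-acyl nitrile imine to a 1,3,4-oxadiazole.

What has to be known here? How high does the saddle point lie, and how far does that height depend on the level used? A careful reader also asks where the structures come from. The saddle point and the minima on both sides were optimised at B3LYP-D3(BJ)/def2-SVP in the gas phase, and every other level here is a single point on those structures.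

Unless something else is named, an energy here is an electronic energy at B3LYP-D3(BJ)/def2-SVP in the gas phase, and a barrier is counted from the reactant at its lowest located minimum. What height does the geometry's own level give? The calculation finds a barrier of 6.8 kcal/mol in electronic energy above the reactant at its lowest located minimum at B3LYP-D3(BJ)/def2-SVP in the gas phase. And what separates the two ends of the step? Here the answer is a -31.1 kcal/mol reaction energy in electronic energy between the separate, relaxed molecules of the two sides at B3LYP-D3(BJ)/def2-SVP in the gas phase.

What does the dispersion term do to that height? At B3LYP-D3(BJ)/def2-SVP, in electronic energy, the D3(BJ) dispersion term lowers the barrier, counted from the reactant at its lowest located minimum, by 1.2 kcal/mol. Taken on its own, the level lacking that term has a barrier of 8.0 kcal/mol in electronic energy above the reactant at its lowest located minimum at B3LYP/def2-SVP//B3LYP-D3(BJ)/def2-SVP in the gas phase. Its two ends are set apart by a -30.1 kcal/mol reaction energy in electronic energy between the separate, relaxed molecules of the two sides at B3LYP/def2-SVP//B3LYP-D3(BJ)/def2-SVP in the gas phase.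

What happens when the functional and the dispersion term stay and the basis set changes? This single point yields a barrier of 4.8 kcal/mol in electronic energy above the reactant at its lowest located minimum at B3LYP-D3(BJ)/6-31G(d)//B3LYP-D3(BJ)/def2-SVP in the gas phase. Set against B3LYP-D3(BJ)/def2-SVP, B3LYP-D3(BJ)/6-31G(d)//B3LYP-D3(BJ)/def2-SVP lowers the barrier, counted from the reactant at its lowest located minimum, by 1.9 kcal/mol, both in electronic energy in the gas phase. For the ends of the step, it yields a -34.4 kcal/mol reaction energy in electronic energy between the separate, relaxed molecules of the two sides at B3LYP-D3(BJ)/6-31G(d)//B3LYP-D3(BJ)/def2-SVP in the gas phase.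

And with another functional on the original basis set? That level brings a barrier of 7.3 kcal/mol in electronic energy above the reactant at its lowest located minimum at PBE0-D3(BJ)/def2-SVP//B3LYP-D3(BJ)/def2-SVP in the gas phase. Set against B3LYP-D3(BJ)/def2-SVP, PBE0-D3(BJ)/def2-SVP//B3LYP-D3(BJ)/def2-SVP moves the barrier, counted from the reactant at its lowest located minimum, by 0.5 kcal/mol, which counts as about the same, both in electronic energy in the gas phase. Its figure for the two ends is a -35.4 kcal/mol reaction energy in electronic energy between the separate, relaxed molecules of the two sides at PBE0-D3(BJ)/def2-SVP//B3LYP-D3(BJ)/def2-SVP in the gas phase.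

One question remains: what does that same functional give on a second basis set? The answer for the saddle point is a barrier of 6.8 kcal/mol in electronic energy above the reactant at its lowest located minimum at PBE0-D3(BJ)/def2-TZVP//B3LYP-D3(BJ)/def2-SVP in the gas phase, and for the ends of the step, the same single points give a -36.0 kcal/mol reaction energy in electronic energy between the separate, relaxed molecules of the two sides at PBE0-D3(BJ)/def2-TZVP//B3LYP-D3(BJ)/def2-SVP in the gas phase. Set against B3LYP-D3(BJ)/def2-SVP, PBE0-D3(BJ)/def2-TZVP//B3LYP-D3(BJ)/def2-SVP moves the barrier, counted from the reactant at its lowest located minimum, by 0.0 kcal/mol, which counts as about the same, both in electronic energy in the gas phase.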